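Notes for later, on one step of a cyano-substituted aryl ketone. Start at the reactant end of the path, with `C[SiH:3](C)[CH2:5][C:7](c1ccc(C#N)cc1)=[O:6]`. Si3 carries two methyl groups and one hydrogen, and its fourth bond goes to C5, a methylene carbon. C5 is bonded to C7, the carbonyl carbon, and O6 is the carbonyl oxygen, doubly bonded to C7. C7 also holds a benzene ring with a cyano group at the para position. O6 carries nothing else on this side. Si3 and O6 are joined only through C5 and C7, a chain of four atoms with silicon at one end and oxygen at the other.

The step as drawn: `C[SiH:3](C)[CH2:5][C:7](c1ccc(C#N)cc1)=[O:6]>>C[SiH:3](C)[O:6][C:7](c1ccc(C#N)cc1)=[CH2:5]`. As drawn, from left to right, this step is a 1,3-shift of a silyl group from carbon to oxygen.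

Compare the two sides atom by atom. On the right, Si3 is bonded to O6, and O6 bridges Si3 and C7. C5 is now a terminal methylene end. So Si3-O6 forms and Si3-C5 breaks; those are the two bonds drawn as made and lost. C7-O6 drops to a single bond and C5-C7 rises to a double bond. The ring, the cyano group, the two methyl groups and the hydrogen on Si3 stay where they are in the drawing. The silicon thus goes from one end of the carbon-carbon-oxygen unit to the other.

For these notes, barriers are counted from the minimum at the reactant end of the path; unless something else is named they are given in electronic energy, in the gas phase, at B3LYP-D3(BJ)/def2-SVP. Also, by bond order is meant the Wiberg bond order in the IAO basis.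

Now along the path, watching the distances from Si3 to O6 and to C5: at 23% of the stretch of the path in which the bonds change the electronic energy at B3LYP-D3(BJ)/def2-SVP in the gas phase is 22.1 kcal/mol above the minimum at the reactant end of the path, with Si3-O6 at 2.25 Å (bond order 0.16), Si3-C5 at 2.01 Å (0.74).

Where does the transition state lie? The transition state lies at 56% of the stretch of the path in which the bonds change.

How high does it stand? The calculation finds a barrier of 33.7 kcal/mol in electronic energy above the minimum at the reactant end of the path at B3LYP-D3(BJ)/def2-SVP in the gas phase, next to a barrier of 30.3 kcal/mol in electronic energy above the minimum at the reactant end of the path at ωB97M-V/def2-TZVP//B3LYP-D3(BJ)/def2-SVP in the gas phase.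

How far have the bond changes come there? Judged by how far the bond changes have come at the transition state, 54% on average (under 40% early, over 60% late), the transition state is central; the per cent of the stretch says where it lies on the way, which is another measure. The path runs in one stage.

Past the transition state, look again at Si3, O6 and C5: at 98% of the stretch of the path in which the bonds change the electronic energy at B3LYP-D3(BJ)/def2-SVP in the gas phase is 15.8 kcal/mol above the minimum at the reactant end of the path, with Si3-O6 at 1.77 Å (bond order 0.69), Si3-C5 at 2.74 Å (0.04). At 98% of that stretch the path is not yet at its end: the energy there lies 22.3 kcal/mol above the minimum at the product end of the path. The calculation gives a -6.5 kcal/mol reaction energy in electronic energy between the minima at the two ends of the path at B3LYP-D3(BJ)/def2-SVP in the gas phase.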